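Which groups sit at the reacting atoms? In `CS(=O)(=O)[C:5]([CH:8]=[CH2:4])=[CH2:1]` a methylsulfonyl group stands on C5, which is joined to the methylene carbon C1 by a double bond and to C8 by a single bond. C8 is in turn joined to the methylene carbon C4 by a double bond. In `CCOC[CH:9]=[O:2]` an ethoxymethyl group stands on the carbonyl carbon C9, which carries O2.

What do the two molecules make? The step is drawn as `CS(=O)(=O)[C:5]([CH:8]=[CH2:4])=[CH2:1].CCOC[CH:9]=[O:2]>>CCOC[C@@H:9]1[CH2:1][C:5](S(C)(=O)=O)=[CH:8][CH2:4][O:2]1`.

The step drawn here, read from left to right, is a hetero-Diels-Alder reaction of a diene with a heterodienophile.

Which bonds change? Two bonds form, C1-C9 and C4-O2, and a six-membered ring closes. C5-C8 rises to a double bond. C1-C5, C8-C4 and C9-O2 each drop to a single bond.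

How hard should the climb be? The forecaster reasoned that the sulfonyl group would withdraw electrons from the diene. It reasoned that the aldehyde would be electron-poor as well. The forecaster expected a large frontier orbital gap. It concluded that a fast uncatalyzed reaction should be out of reach.

What should the step release? The forecaster reasoned that two pi bonds would be traded for two sigma bonds. It expected the strong carbon-oxygen pi bond to keep the energy released below that of an all-carbon cycloaddition.

On what footing do the numbers stand? Unless the sentence names something else, read every energy as electronic energy at ωB97M-V/def2-TZVP on geometries from B3LYP-D3(BJ)/def2-SVP in the gas phase and every barrier as measured from the separated molecules.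

How high is the saddle point? The endo transition state, where the reacting atoms form a ring of six atoms, lies at a barrier of 20.1 kcal/mol at ωB97M-V/def2-TZVP//B3LYP-D3(BJ)/def2-SVP in the gas phase, in electronic energy, above the separated molecules. The blind forecast of 27.0 kcal/mol for the barrier in electronic energy above the separated molecules at ωB97M-V/def2-TZVP//B3LYP-D3(BJ)/def2-SVP in the gas phase turned out 6.9 kcal/mol too high.

What happens when the kind of energy changes? Zero-point energy is the vibrational energy that every molecule retains in its lowest vibrational state. Next comes a barrier of 22.7 kcal/mol at ωB97M-V/def2-TZVP//B3LYP-D3(BJ)/def2-SVP in the gas phase, in electronic energy with zero-point energy, above the separated molecules. Enthalpy brings a barrier of 21.5 kcal/mol at ωB97M-V/def2-TZVP//B3LYP-D3(BJ)/def2-SVP in the gas phase, in enthalpy, above the separated molecules. Free energy brings a barrier of 37.5 kcal/mol at ωB97M-V/def2-TZVP//B3LYP-D3(BJ)/def2-SVP in the gas phase, in free energy (harmonic, 1 atm), above the separated molecules. The treatment of low modes yields a barrier of 37.7 kcal/mol at ωB97M-V/def2-TZVP//B3LYP-D3(BJ)/def2-SVP in the gas phase, in free energy (low modes after Grimme, 1 atm), above the separated molecules. A change of standard state gives a barrier of 35.6 kcal/mol at ωB97M-V/def2-TZVP//B3LYP-D3(BJ)/def2-SVP in the gas phase, in free energy (harmonic, 1 M), above the separated molecules and, with those low modes, a barrier of 35.8 kcal/mol at ωB97M-V/def2-TZVP//B3LYP-D3(BJ)/def2-SVP in the gas phase, in free energy (low modes after Grimme, 1 M), above the separated molecules.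

From where is the climb counted? The two partners also form a complex, and that minimum serves as a second zero. From it the calculation gives a barrier of 26.8 kcal/mol at ωB97M-V/def2-TZVP//B3LYP-D3(BJ)/def2-SVP in the gas phase, in electronic energy, above the complex of the two partners. Enthalpy from the same complex comes to a barrier of 26.7 kcal/mol at ωB97M-V/def2-TZVP//B3LYP-D3(BJ)/def2-SVP in the gas phase, in enthalpy, above the complex of the two partners. Free energy with treated low modes stands at a barrier of 30.5 kcal/mol at ωB97M-V/def2-TZVP//B3LYP-D3(BJ)/def2-SVP in the gas phase, in free energy (low modes after Grimme, 1 atm), above the complex of the two partners.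

Where does the step lead? The two sides show a reaction energy of -31.7 kcal/mol at ωB97M-V/def2-TZVP//B3LYP-D3(BJ)/def2-SVP in the gas phase, in electronic energy, between the separate, relaxed molecules of the two sides. On that balance, the blind forecast of -19.0 kcal/mol for the reaction energy in electronic energy between the separate, relaxed molecules of the two sides at ωB97M-V/def2-TZVP//B3LYP-D3(BJ)/def2-SVP in the gas phase turned out 12.7 kcal/mol too high. The path has a reaction energy of -24.6 kcal/mol at ωB97M-V/def2-TZVP//B3LYP-D3(BJ)/def2-SVP in the gas phase, in electronic energy, between the minima at the two ends of the path. The geometry calculation has a reaction energy of -21.1 kcal/mol at B3LYP-D3(BJ)/def2-SVP in the gas phase, in electronic energy, between the minima at the two ends of the path.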